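`CC(C)(C)[CH:5]=[N+:1]=[N-:8].C[C:7]#[C:4]Br`

Two bonds have to be made: C5-C7 forms and N8-C4 forms. No bond of the starting molecules is broken outright. The partners are `CC(C)(C)[CH:5]=[N+:1]=[N-:8]`, in which C5 carries a tert-butyl group and a hydrogen and is joined through N1 to the terminal N8, and `C[C:7]#[C:4]Br`, an alkyne with a methyl group on C7 and a bromine atom on C4. The product is `CC(C)(C)[C@@H:5]1[N:1]=[N:8][C:4](Br)=[C:7]1C`. As drawn, C5-N1 drops to a single bond, and C7-C4 drops to a double bond. The ring of the product contains C5, N1, N8, C4 and C7, so it has five members, and C5 becomes a stereocentre bearing four different neighbours. The bromine atom ends up on the carbon next to N8, the methyl group on the carbon next to C5.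

Three questions are open. Where on the path does the transition state lie? How high is the barrier? How far has each of the two new bonds come at a given point of the path?

At the saddle point the reacting atoms form a ring of five atoms, and the path has a single stage. The description of the path needs two conventions. On the bonding side, the charges are IAO charges and the bond orders are of Wiberg's kind, in the IAO basis. On the energy side, energies are given in electronic energy at B3LYP-D3(BJ)/def2-SVP in the gas phase, unless something else is named, and a barrier is counted from the complex of the two partners.

The two contacts to look at on the climb are the carbon-carbon contact at the tert-butyl-bearing carbon and the nitrogen-carbon contact at the bromine-bearing carbon. 23% into the stretch of the path in which the bonds change, the electronic energy at B3LYP-D3(BJ)/def2-SVP in the gas phase stands at 17.5 kcal/mol above the complex of the two partners; C5-C7 is 2.48 Å long (bond order 0.17), N8-C4 is 2.39 Å long (0.16).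

The next thing to locate is the top of the profile. According to the calculation, the transition state lies at 32% of the stretch of the path in which the bonds change, and judged by how far the bond changes have come, the transition state is early. The climb to this point is a barrier in electronic energy above the complex of the two partners at B3LYP-D3(BJ)/def2-SVP in the gas phase that comes to 18.3 kcal/mol. A single-point energy on the same geometry yields a barrier in electronic energy above the complex of the two partners at ωB97M-V/def2-TZVP//B3LYP-D3(BJ)/def2-SVP in the gas phase that comes to 20.4 kcal/mol.

Beyond the saddle point the question is where each new bond reaches the midpoint of its change. For the carbon-carbon bond, C5-C7 is half changed at 49% of the stretch of the path in which the bonds change. For the nitrogen-carbon bond, N8-C4 is half changed at 56% of that stretch.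

What remains is the product end of the path, where the five-membered ring of the product is closing and the two distances can be held against ordinary single-bond lengths. 98% into the stretch of the path in which the bonds change, the electronic energy at B3LYP-D3(BJ)/def2-SVP in the gas phase stands at 37.6 kcal/mol below the complex of the two partners; C5-C7 is 1.62 Å long (bond order 0.96), N8-C4 is 1.51 Å long (1.02).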